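`N#C[C:5]([CH:2]=[CH2:7])=[CH2:9].N#C[C:4]#[C:3]C#N`

Six carbons make up the ring in which the bonds change at the saddle point: C7, C2, C5 and C9 come from the diene `C=CC(=C)C#N`, C4 and C3 from the alkyne `N#CC#CC#N`. With labels, the whole step is `N#C[C:5]([CH:2]=[CH2:7])=[CH2:9].N#C[C:4]#[C:3]C#N>>N#C[C:5]1=[CH:2][CH2:7][C:4](C#N)=[C:3](C#N)[CH2:9]1`.

The drawing tells the rest. C7 and C9 are the two methylene ends of the diene, and C5 carries a cyano group. Each alkyne carbon carries a cyano group of its own. C7-C4 forms and C9-C3 forms. C7-C2 drops to a single bond, and C5-C9 drops to a single bond. C2-C5 rises to a double bond, and C4-C3 drops from a triple to a double bond. The product `N#CC1=CCC(C#N)=C(C#N)C1` is a cyclohexadiene with three cyano groups.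

What a chemist wants next is a height for the climb, and any such number belongs to a method. The saddle point and the minima on both sides were optimised at B3LYP-D3(BJ)/def2-SVP; every other method named below is a single point on those structures. How high is the barrier at each of them? What does each give for the reaction energy? And how many kilocalories lie between each method and the one that found the structures?

As for the convention, energies are given in electronic energy at B3LYP-D3(BJ)/def2-SVP in the gas phase, unless something else is named, and a barrier is counted from the separated molecules. The optimisation's own method yields a 13.8 kcal/mol barrier in electronic energy above the separated molecules at B3LYP-D3(BJ)/def2-SVP in the gas phase. Next in line is a 22.0 kcal/mol barrier in electronic energy above the separated molecules at B3LYP/def2-SVP//B3LYP-D3(BJ)/def2-SVP in the gas phase. Then comes a 12.1 kcal/mol barrier in electronic energy above the separated molecules at PBE0-D3(BJ)/def2-SVP//B3LYP-D3(BJ)/def2-SVP in the gas phase. The fourth entry is an 18.4 kcal/mol barrier in electronic energy above the separated molecules at M06-2X/def2-TZVP//B3LYP-D3(BJ)/def2-SVP in the gas phase. The fifth is a 19.6 kcal/mol barrier in electronic energy above the separated molecules at ωB97X-D/def2-TZVP//B3LYP-D3(BJ)/def2-SVP in the gas phase.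

Now the energy of the whole step, in the same order. The calculation finds a -66.5 kcal/mol reaction energy in electronic energy between the separate, relaxed molecules of the two sides at B3LYP-D3(BJ)/def2-SVP in the gas phase. Beside it stands a -59.2 kcal/mol reaction energy in electronic energy between the separate, relaxed molecules of the two sides at B3LYP/def2-SVP//B3LYP-D3(BJ)/def2-SVP in the gas phase. There follows a -77.7 kcal/mol reaction energy in electronic energy between the separate, relaxed molecules of the two sides at PBE0-D3(BJ)/def2-SVP//B3LYP-D3(BJ)/def2-SVP in the gas phase. After that comes a -66.2 kcal/mol reaction energy in electronic energy between the separate, relaxed molecules of the two sides at M06-2X/def2-TZVP//B3LYP-D3(BJ)/def2-SVP in the gas phase. The list closes with a -69.3 kcal/mol reaction energy in electronic energy between the separate, relaxed molecules of the two sides at ωB97X-D/def2-TZVP//B3LYP-D3(BJ)/def2-SVP in the gas phase.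

That leaves the shifts of the barrier. Going from B3LYP-D3(BJ)/def2-SVP to B3LYP/def2-SVP//B3LYP-D3(BJ)/def2-SVP, in electronic energy in the gas phase, raises the barrier, counted from the separated molecules, by 8.2 kcal/mol. Going from B3LYP-D3(BJ)/def2-SVP to PBE0-D3(BJ)/def2-SVP//B3LYP-D3(BJ)/def2-SVP, in electronic energy in the gas phase, lowers the barrier, counted from the separated molecules, by 1.7 kcal/mol. Going from B3LYP-D3(BJ)/def2-SVP to M06-2X/def2-TZVP//B3LYP-D3(BJ)/def2-SVP, in electronic energy in the gas phase, raises the barrier, counted from the separated molecules, by 4.6 kcal/mol. Going from B3LYP-D3(BJ)/def2-SVP to ωB97X-D/def2-TZVP//B3LYP-D3(BJ)/def2-SVP, in electronic energy in the gas phase, raises the barrier, counted from the separated molecules, by 5.7 kcal/mol.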